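Look first at what sits on the reacting atoms in `N#CC[C:8](=[O:2])[SiH3:9]>>N#CC[C:8][O:2][SiH3:9]`: on the left, C8 is a carbonyl carbon bearing the silyl group at Si9, and beside it stands a methylene carbon that carries the cyano group. As drawn, from left to right, this step is a 1,2-shift of silicon from carbon to oxygen in an acylsilane. What is the molecule on the left, then? You have a carbonyl compound in which O2 is bonded to C8 alone, by a double bond. And the molecule on the right? It is a carbene: C8 has two partners, the methylene carbon and O2, and O2 stands between C8 and Si9. Which bond is new on the product side? Si9-O2 forms. Which one is gone? Si9-C8 breaks. And the bond between the carbon and the oxygen? C8-O2 drops to a single bond.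

Reaction energies are differences between the reactant and the product, each at its lowest located minimum; the comparison is of electronic energies in the gas phase; the two levels differ in how the energy is computed, not in the structures: the geometries are those of B3LYP-D3(BJ)/def2-SVP. At B3LYP/def2-SVP this step's reaction energy is 32.6 kcal/mol; at B3LYP-D3(BJ)/def2-SVP it is 34.4 kcal/mol, a shift of +1.8 kcal/mol. For this class (105 counted steps), the shift has a median of +1.8 kcal/mol, eight of ten from +0.9 kcal/mol to +2.8 kcal/mol; this step, one of those counted, lies inside that span. Given a further step of the class, its reaction energy at B3LYP/def2-SVP plus 1.8 kcal/mol stands for the one at B3LYP-D3(BJ)/def2-SVP, usually to within 1.0 kcal/mol (how far that span reaches from its median); the margin tells how well the one level can stand in for the other in this class, not how accurate either is. Worked on this step, 32.6 kcal/mol plus 1.8 kcal/mol makes 34.4 kcal/mol: the value at B3LYP-D3(BJ)/def2-SVP, to the tenth.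

How often such an estimate holds was counted on some computed cases of the class; for further cases it may hold less often.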